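`Cl[C:1]([CH:2]=[CH2:5])=[CH2:3].O=C/[CH:9]=[CH:7]/C(F)(F)F>>O=C[C@@H:9]1[CH2:3][C:1](Cl)=[CH:2][CH2:5][C@H:7]1C(F)(F)F`

`Cl[C:1]([CH:2]=[CH2:5])=[CH2:3].O=C/[CH:9]=[CH:7]/c1ccco1>>O=C[C@H:9]1[CH2:3][C:1](Cl)=[CH:2][CH2:5][C@@H:7]1c1ccco1`

One class holds both reactions shown: taken from left to right as drawn, either one is a Diels-Alder reaction.

The single change between the two structures is the group on C7: the trifluoromethyl member carries a trifluoromethyl group there, the 2-furyl member a 2-furyl group. On the left-hand side of each reaction stand two separate molecules. One is common to both members, a chlorodiene with the carbon chain C3, C1, C2, C5, in which chlorine sits on C1, and C3 and C5 are the methylene ends. The other is an unsaturated aldehyde whose carbon-carbon double bond joins C9, bearing the formyl group, to C7. On the right-hand side of each reaction stands one molecule, with a six-membered carbon ring made of C1, C2, C5, C7, C9 and C3. Two bonds form, C5-C7 and C3-C9, each between a methylene end and a carbon of the aldehyde's double bond. C5-C2, C1-C3 and C7-C9 each drop to a single bond, and C2-C1 rises to a double bond. The changed group sits directly on C7 on both sides: on the left-hand side on a carbon of the double bond C7-C9, on the right-hand side on a ring carbon that holds the new bond C5-C7.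

The reaction energies compared are electronic ones, for the gas phase; either member's reaction energy is a difference between the separate, relaxed molecules of the two sides: right-hand side less left-hand side; reaction energies are ranked with their signs, the more negative being the lower, and not ranked at 1.0 kcal/mol or less apart; structures are not part of the comparison: reactants and products are those optimised at B3LYP-D3(BJ)/def2-SVP for both levels.

The trifluoromethyl member has a reaction energy of -50.5 kcal/mol at B3LYP-D3(BJ)/def2-SVP, the 2-furyl member one of -38.3 kcal/mol: a difference of 12.2 kcal/mol, and the trifluoromethyl member lies lower.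

For the reaction energy at B3LYP-D3(BJ)/def2-TZVP the calculation returns -40.7 kcal/mol for the trifluoromethyl member and -30.0 kcal/mol for the 2-furyl member; the trifluoromethyl member's reaction energy is the lower of the two, by 10.7 kcal/mol.

Run the 2-furyl member's reaction forwards and the trifluoromethyl member's backwards, on paper: the energy of that exchange is the 2-furyl member's reaction energy less the trifluoromethyl member's.

As the level changes, the trifluoromethyl member's reaction energy shifts by +9.8 kcal/mol, the 2-furyl member's by +8.3 kcal/mol; with its sign, the difference is +12.2 kcal/mol before and +10.7 kcal/mol after the change, 1.5 kcal/mol apart.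

The count for this class covers 3,580 pairs built from 3,825 reactions: signs aside, the median is 7.7 kcal/mol for a reaction energy's shift and 0.4 kcal/mol for a difference's change, and 0.9 kcal/mol bounds the change in eight pairs out of ten; a lower member can be named at B3LYP-D3(BJ)/def2-SVP in 2,304 pairs: at B3LYP-D3(BJ)/def2-TZVP the same member is lower in 2,049, the other in 27, and the call is too close in 228; this pair was itself counted.

If a further pair from the class is to be judged, estimate the difference at B3LYP-D3(BJ)/def2-TZVP by the one at B3LYP-D3(BJ)/def2-SVP; eight times out of ten the two lie within 0.9 kcal/mol; the ranking is kept in 2,049 of 2,304 ranked pairs; for a single reaction energy the median shift is 7.7 kcal/mol, two times the difference's 0.4 kcal/mol or more; the counts compare one setting with the other and give no verdict on either level.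

For this pair the rule is off by 1.5 kcal/mol, a miss outside the 0.9 kcal/mol that covers eight pairs in ten; and the trifluoromethyl member keeps the lower reaction energy from B3LYP-D3(BJ)/def2-SVP to B3LYP-D3(BJ)/def2-TZVP.

How often such an estimate holds was counted on some computed cases of the class; for further cases it may hold less often.

With the geometries unchanged, a better level, ωB97M-V/def2-TZVP, gives reaction energies of -50.6 kcal/mol for the trifluoromethyl member and -42.3 kcal/mol for the 2-furyl member.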